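Look at the reacting atoms in `[CH:3]#[N+:2][CH2-:7].COCC[C:1]#[CH:4]>>COCC[C:1]1=[CH:4][CH:3]=[N:2][CH2:7]1`. C1 carries the methoxyethyl chain, and C4 at the other end of the triple bond carries a hydrogen. On the other partner, C3 carries a hydrogen and is triple-bonded to N2, which bears the formal plus charge. C7 is a methylene end with the formal minus charge. What has to happen? C3-C4 forms and C7-C1 forms. The product is a five-membered ring with one nitrogen in it.

The step drawn here, read from left to right, is a 1,3-dipolar cycloaddition of a nitrile ylide to an alkyne.

What would you expect before any calculation? The forecaster reasoned that the highest occupied orbital of the ylide lay close to the empty orbital of the alkyne. It reasoned, mistakenly, that a linear dipole needed scant distortion, when such a dipole must in fact bend appreciably at its central atom to form both bonds. The forecaster thought that the alkyne would have to bend its substituents back. The barrier should then come mainly from that bending and from some bending of the ylide. And the energy of the whole step? The forecaster argued that a high-energy dipole and a triple bond would give way to two strong new bonds. It expected a drop in energy from that exchange.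

So how high is the climb? Unless something else is named, an energy here is an electronic energy at ωB97M-V/def2-TZVP on geometries from B3LYP-D3(BJ)/def2-SVP in the gas phase, and a barrier is counted from the separated molecules. The calculation gives a barrier of 11.0 kcal/mol in electronic energy above the separated molecules at ωB97M-V/def2-TZVP//B3LYP-D3(BJ)/def2-SVP in the gas phase. The blind forecast of 7.0 kcal/mol for the barrier in electronic energy above the separated molecules at ωB97M-V/def2-TZVP//B3LYP-D3(BJ)/def2-SVP in the gas phase came out 4.0 kcal/mol too low.

What does zero-point energy do? You arrive at a barrier of 12.2 kcal/mol in electronic energy with zero-point energy above the separated molecules at ωB97M-V/def2-TZVP//B3LYP-D3(BJ)/def2-SVP in the gas phase. Enthalpy comes next, with a barrier of 11.7 kcal/mol in enthalpy above the separated molecules at ωB97M-V/def2-TZVP//B3LYP-D3(BJ)/def2-SVP in the gas phase. Now free energy: the harmonic treatment yields a barrier of 23.2 kcal/mol in free energy (harmonic, 1 atm) above the separated molecules at ωB97M-V/def2-TZVP//B3LYP-D3(BJ)/def2-SVP in the gas phase. Change the treatment of the low modes and the same saddle point stands at a barrier of 23.9 kcal/mol in free energy (low modes after Grimme, 1 atm) above the separated molecules at ωB97M-V/def2-TZVP//B3LYP-D3(BJ)/def2-SVP in the gas phase.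

The standard state of a free energy for dissolved species is a fixed concentration of each species, in place of a fixed gas pressure. Counted that way, you find a barrier of 21.3 kcal/mol in free energy (harmonic, 1 M) above the separated molecules at ωB97M-V/def2-TZVP//B3LYP-D3(BJ)/def2-SVP in the gas phase. With the low modes after Grimme, you get a barrier of 22.0 kcal/mol in free energy (low modes after Grimme, 1 M) above the separated molecules at ωB97M-V/def2-TZVP//B3LYP-D3(BJ)/def2-SVP in the gas phase.

Where does the step lead? The path ends with a reaction energy of -91.2 kcal/mol in electronic energy between the minima at the two ends of the path at ωB97M-V/def2-TZVP//B3LYP-D3(BJ)/def2-SVP in the gas phase. The calculation also reports a reaction energy of -87.8 kcal/mol in electronic energy between the minima at the two ends of the path at B3LYP-D3(BJ)/def2-SVP in the gas phase. You also meet a reaction energy of -95.3 kcal/mol in electronic energy between the separate, relaxed molecules of the two sides at ωB97M-V/def2-TZVP//B3LYP-D3(BJ)/def2-SVP in the gas phase. The blind forecast of -68.0 kcal/mol for the reaction energy in electronic energy between the separate, relaxed molecules of the two sides at ωB97M-V/def2-TZVP//B3LYP-D3(BJ)/def2-SVP in the gas phase came out 27.3 kcal/mol too high.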